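The forecaster could see the two structures, the bonds that change, the level, the medium and the question asked. It could see no number of the calculation: no energy, no length, no charge and no orbital energy. The reaction as drawn is `COC(=O)[N:8]=[N+:9]=[N-:2].C[C:1]#[C:3]C1OCCO1>>COC(=O)[n:8]1[n:9][n:2][c:3](C2OCCO2)[c:1]1C`. The step drawn here, read from left to right, is a 1,3-dipolar cycloaddition of an azide to an alkyne. Partner A is `COC(=O)[N:8]=[N+:9]=[N-:2]`, which bears N2, N8 and N9, and partner B is `C[C:1]#[C:3]C1OCCO1`, which bears C1 and C3.

In partner A, the chain of three nitrogens runs from N8 through N9 to N2, and N8 carries the ester group. As drawn, N9 bears a positive formal charge and N2 a negative one. Partner B has a triple bond between C1 and C3, with a methyl group on C1 and a dioxolane ring on C3. That ring is joined to C3 through its acetal carbon, which stands between two oxygens. Two bonds form, N8-C1 and N2-C3. The product holds a five-membered ring of three nitrogens and two carbons, and the ester group, the methyl group and the dioxolane ring all stay on it.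

From these structures the forecaster reasoned that the ester group should draw electron density out of the azide. That should lower the acceptor orbitals of partner A and favour donation from the filled orbitals of the alkyne. The methyl group on C1 should donate mildly, and the acetal on C3 should withdraw mildly by induction. The forecaster judged the alkyne to be fairly neutral. It reasoned that an internal alkyne would be somewhat less reactive than a terminal one. Both of its ends would have to bend back, and that should keep the barrier from being very low. The forecaster weighed these effects into a single guessed barrier.

For the geometry, the two forming bonds were expected to differ in length because the azide is unsymmetrical. The forecaster mistook N2 for the more nucleophilic end of the azide, which is in fact the substituted nitrogen, N8. On that premise, it expected the inductive pull of the acetal on C3 to favour pairing N2 with C3, though that pull probably makes C1, not C3, the more electrophilic carbon. By the forecaster's reasoning, N2-C3 should therefore be the shorter of the two at the transition state, and N8-C1 should be the longer. The forecaster expected a central transition state, given its barrier and a strongly exothermic ring closure.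

The next question is how high the climb is. The level is ωB97M-V/def2-TZVP//B3LYP-D3(BJ)/def2-SVP in the gas phase, the energies are given in electronic energy and a barrier is counted from the complex of the two partners, unless something else is named. In the calculation, partner A and partner B face a barrier of 26.0 kcal/mol at ωB97M-V/def2-TZVP//B3LYP-D3(BJ)/def2-SVP in the gas phase, in electronic energy, above the complex of the two partners on the way to the product. The blind forecast of 24.0 kcal/mol for the barrier in electronic energy above the complex of the two partners at ωB97M-V/def2-TZVP//B3LYP-D3(BJ)/def2-SVP in the gas phase was 2.0 kcal/mol too low, which counts as a hit. Along the path the bonds change in one stage. The step as a whole comes with a -62.9 kcal/mol reaction energy at ωB97M-V/def2-TZVP//B3LYP-D3(BJ)/def2-SVP in the gas phase, in electronic energy, between the minima at the two ends of the path.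

The geometry of the saddle point comes next, one new bond at a time. The optimised transition state has N2-C3 measuring 2.12 Å at the transition state. The forecast of 2.20 Å for N2-C3 was 0.08 Å too long, which counts as a hit. Across the other pair of atoms lies N8-C1 measuring 2.29 Å. The forecast of 2.35 Å for N8-C1 was 0.06 Å too long, which counts as a hit. At the close of the path, the ring has N2-C3 measuring 1.37 Å at the product end of the path and N8-C1 measuring 1.38 Å.

The electrons of the two partners are the next matter. The frontier orbitals that face each other are the HOMO of partner B at -6.9 eV at B3LYP-D3(BJ)/def2-SVP and the LUMO of partner A at -1.5 eV at B3LYP-D3(BJ)/def2-SVP. The gap from the HOMO of partner B to the LUMO of partner A at B3LYP-D3(BJ)/def2-SVP, 5.4 eV, is smaller than the gap from the HOMO of partner A to the LUMO of partner B at B3LYP-D3(BJ)/def2-SVP, 9.0 eV. The bond orders are of Wiberg's kind, in the IAO basis and the charges are IAO charges, at B3LYP-D3(BJ)/def2-SVP. Between the partners, partner B has given up 0.10 e of charge at the transition state, and partner A has taken up 0.10 e of charge at the transition state.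

Bonding at the saddle point can now be read bond by bond. For the new contacts, the calculation finds N2-C3 with a bond order of 0.31 at the transition state and N8-C1 with a bond order of 0.22. Among the multiple bonds that the partners brought with them, the same structure has N9-N2 with a bond order of 2.17 and C1-C3 with a bond order of 2.47. The remaining question is how far the path has carried the two forming bonds. N2-C3 stands at 24% of its change in bond order, and N8-C1 stands at 18% of its change in bond order. On average the two forming bonds stand at 21% of their change in bond order. The blind forecast that the transition state would be central does not hold: this is an early transition state.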